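The question is how high the barrier lies when these two molecules add to each other and close a ring, how long the forming bonds are at the transition state, and where on the path that transition state sits.

The forecaster could see the structures, the bonds that change, the level and the medium, and it could see no number of the calculation. Partner A is `COC(=O)[C:3](C#N)=[N+:5]=[N-:1]`, which bears N1, C3 and N5, and partner B is `[CH2:2]=[C:7](C)C#N`, which bears C2 and C7. C3 carries an ester group and a cyano group, C7 carries a methyl group and a cyano group, and C2 is a methylene end. In the chain of partner A, C3 and N1 are the outer atoms and N5 is the middle one. The new bonds C3-C2 and N1-C7 close a ring of five atoms: C3, C2, C7, N1 and N5. C2-C7 drops to a single bond, and so does C3-N5. In the drawn product, N5 and N1 stay doubly bonded to each other, and C2 remains the methylene of the ring. From this alone the forecast would have to give a barrier, two lengths and a place on the path.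

The forecaster reasoned that the ester and cyano groups on C3 would drain the nucleophilicity of that carbon. The forecaster judged that the cyano group on partner B would leave the alkene electron-poor as well, so it thought the two partners would be mismatched. A mismatched pair should face a raised barrier, and a fully substituted C7 should add to the cost. The forecaster thought that C3 would still be the nucleophilic end of the dipole. The forecaster expected C3-C2 to be the shorter forming bond, because it would join that end to the open methylene; it expected N1-C7 to stay considerably longer at the substituted carbon. Partly formed bonds and a raised barrier should place the saddle point roughly midway between reactants and product, so the forecaster concluded that the transition state would be central.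

Energies come first in the calculation's account: unless something else is named, an energy here is an electronic energy at ωB97M-V/def2-TZVP on geometries from B3LYP-D3(BJ)/def2-SVP in the gas phase, and a barrier is counted from the separated molecules. Closing the ring gives a -23.8 kcal/mol reaction energy in electronic energy between the separate, relaxed molecules of the two sides at ωB97M-V/def2-TZVP//B3LYP-D3(BJ)/def2-SVP in the gas phase. At the saddle point the energy divides into distortion and interaction: the 27.2 kcal/mol of electronic energy to distort partner A, the 10.6 kcal/mol of electronic energy to distort partner B and the electronic interaction energy of -22.2 kcal/mol between them add up to the barrier of 15.6 kcal/mol in electronic energy above the separated molecules at B3LYP-D3(BJ)/def2-SVP in the gas phase. The step carries a barrier of 21.7 kcal/mol in electronic energy above the separated molecules at ωB97M-V/def2-TZVP//B3LYP-D3(BJ)/def2-SVP in the gas phase. The blind forecast of 22.0 kcal/mol for the barrier in electronic energy above the separated molecules at ωB97M-V/def2-TZVP//B3LYP-D3(BJ)/def2-SVP in the gas phase came out 0.3 kcal/mol too high, which counts as a hit.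

The geometry comes next. Along the path the bonds change in one stage, and the saddle point has a single imaginary frequency of 458i cm-1. The motion across that saddle point involves both new bonds. C3-C2 makes up 61% of the stretching of the two forming bonds in the imaginary mode, and N1-C7 makes up 39% of the stretching of the two forming bonds in the imaginary mode. The closed ring has a C3-C2 distance of 1.55 Å at the product end of the path and an N1-C7 distance of 1.51 Å. Back at the saddle point, the optimised structure has a C3-C2 distance of 2.13 Å at the transition state. The forecast of 2.20 Å for C3-C2 came out 0.07 Å too long, which counts as a hit. The nitrogen-carbon contact stands at an N1-C7 distance of 2.21 Å. The forecast of 2.55 Å for N1-C7 came out 0.34 Å too long.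

A measure of bonding comes next: the bond orders are of Wiberg's kind, in the IAO basis and the charges are IAO charges, at B3LYP-D3(BJ)/def2-SVP. The forming bonds stand at a C3-C2 bond order of 0.41 at the transition state and an N1-C7 bond order of 0.32. The other three bonds of the ring stand at a C3-N5 bond order of 1.13, a C2-C7 bond order of 1.42 and an N5-N1 bond order of 2.30. Between the partners, partner A has given up 0.03 e of charge at the transition state, and partner B has taken up 0.03 e of charge at the transition state. Measured against the whole change, C3-C2 has made 43% of its change in bond order at the transition state, and N1-C7 has made 35% of its change in bond order. The two forming bonds have made 39% of their change in bond order on average. The saddle point also has a synchronicity of 0.90 at the transition state. On the position of the saddle point along the path: the blind forecast that the transition state would be central does not hold: the saddle point is early.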